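In `[CH:4]#[N+:6][O-:7].CS[C:3]1=[CH:1]C(=O)CCC1>>CS[C@@:3]12CCCC(=O)[C@@H:1]1[CH:4]=[N:6][O:7]2`, C3 of the six-membered ring carries the methylthio group, and C1, its neighbour across the carbon-carbon double bond, carries one hydrogen and stands next to the ketone carbonyl. On the other partner, C4 carries one hydrogen and is bonded to N6, which holds a formal positive charge; N6 is bonded in turn to O7, which holds a formal negative charge. As drawn, from left to right, this step is a 1,3-dipolar cycloaddition of a nitrile oxide to an alkene. Two bonds form, C4-C1 and O7-C3, C1-C3 drops to a single bond, and C4-N6 drops from a triple to a double bond. The product `CS[C@@]12CCCC(=O)[C@@H]1C=NO2` holds a five-membered ring fused to the six-membered one. How high is the saddle point on the way there, and how does that number move from one kind of energy to the next?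

For what follows, unless something else is named, barriers are counted from the separated molecules and given in electronic energy, in the gas phase, at ωB97M-V/def2-TZVP//B3LYP-D3(BJ)/def2-SVP. The calculation arrives at a barrier of 13.1 kcal/mol at ωB97M-V/def2-TZVP//B3LYP-D3(BJ)/def2-SVP in the gas phase, in electronic energy, above the separated molecules. Zero-point energy is the first term to enter, and the saddle point then carries a barrier of 14.3 kcal/mol at ωB97M-V/def2-TZVP//B3LYP-D3(BJ)/def2-SVP in the gas phase, in electronic energy with zero-point energy, above the separated molecules. Going from electronic energy to electronic energy with zero-point energy at B3LYP-D3(BJ)/def2-SVP in the gas phase raises the barrier, counted from the separated molecules, by 1.2 kcal/mol. Enthalpy is the next rung, with a barrier of 13.4 kcal/mol at ωB97M-V/def2-TZVP//B3LYP-D3(BJ)/def2-SVP in the gas phase, in enthalpy, above the separated molecules. Going from electronic energy to enthalpy at B3LYP-D3(BJ)/def2-SVP in the gas phase moves the barrier, counted from the separated molecules, by 0.3 kcal/mol: the two values count as about the same.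

The free energy of activation is the difference in Gibbs free energy between the saddle point and the separated reactants at a chosen temperature and standard state, the quantity that enters the rate constant of transition state theory. This step stands at a barrier of 25.9 kcal/mol at ωB97M-V/def2-TZVP//B3LYP-D3(BJ)/def2-SVP in the gas phase, in free energy (harmonic, 1 atm), above the separated molecules. Going from electronic energy to free energy (harmonic, 1 atm) at B3LYP-D3(BJ)/def2-SVP in the gas phase raises the barrier, counted from the separated molecules, by 12.8 kcal/mol. The treatment of the low modes comes next, and the entry for this step is a barrier of 25.9 kcal/mol at ωB97M-V/def2-TZVP//B3LYP-D3(BJ)/def2-SVP in the gas phase, in free energy (low modes after Grimme, 1 atm), above the separated molecules. The final setting is the standard state, which brings a barrier of 24.0 kcal/mol at ωB97M-V/def2-TZVP//B3LYP-D3(BJ)/def2-SVP in the gas phase, in free energy (harmonic, 1 M), above the separated molecules and, for the low-mode treatment, a barrier of 24.0 kcal/mol at ωB97M-V/def2-TZVP//B3LYP-D3(BJ)/def2-SVP in the gas phase, in free energy (low modes after Grimme, 1 M), above the separated molecules. Going from electronic energy to free energy (harmonic, 1 M) at B3LYP-D3(BJ)/def2-SVP in the gas phase raises the barrier, counted from the separated molecules, by 10.9 kcal/mol.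

The path has a reaction energy of -26.8 kcal/mol at B3LYP-D3(BJ)/def2-SVP in the gas phase, in electronic energy, between the minima at the two ends of the path. The step shows a reaction energy of -36.8 kcal/mol at ωB97M-V/def2-TZVP//B3LYP-D3(BJ)/def2-SVP in the gas phase, in electronic energy, between the minima at the two ends of the path.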